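The bonds to be made and broken, named by their atom labels, are read from the drawn reaction: `C[C:6]#[N+:5][C-:2](c1ccccc1Cl)[CH:4]=[CH2:7]>>C[C:6]1=[N:5][C:2](c2ccccc2Cl)=[CH:4][CH2:7]1`. As drawn, from left to right, this step is a 1,5-electrocyclisation of a C-vinyl nitrile ylide. The left side is one open-chain molecule whose five-atom backbone runs C6, N5, C2, C4, C7. In this chain N5 carries a formal positive charge and C2 a formal negative charge. The right side is again one molecule, with no formal charges, and its five backbone atoms now form a five-membered ring in which N5 is the sole heteroatom. The new bond is C6-C7, which joins the two ends of the backbone and closes that ring. No drawn bond breaks; what alters elsewhere is bond multiplicity. C6-N5 is drawn triple on the left and double on the right. C4-C7 drops to a single bond, and C2-C4 rises to a double bond. C7 is a methylene end on the left and the saturated ring member on the right, with two hydrogens on both sides. C4 bears one hydrogen. At C6, the other end of the new bond, sits a methyl group. C2 bears a phenyl ring with a chlorine atom on the ortho position, the ring carbon next to the point of attachment.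

Both reaction energies are taken between the reactant and the product, each at its lowest located minimum, the reactant side's energy being taken off the product side's; the class is one in which one molecule becomes another; a single level serves throughout, B3LYP-D3(BJ)/def2-SVP in the gas phase, for geometries and harmonic frequencies too. This step has an electronic reaction energy of -43.1 kcal/mol; with zero-point energy it stands at -41.1 kcal/mol: a correction of +2.0 kcal/mol. Every vibration keeps some energy even at absolute zero, its zero-point energy; as many molecules leave as entered, and what changes is how stiff the vibrations are. Leaving the class aside and counting all 14,077 computed steps in which one molecule becomes another, none larger than 26 non-hydrogen atoms, the corrections centre on a median of 0.0 kcal/mol, with four in five between -0.9 kcal/mol and +1.8 kcal/mol; a step of an unknown class can go by its electronic reaction energy alone, give or take 1.8 kcal/mol. Counting this class alone, 99 steps give a median correction of +1.9 kcal/mol, four in five between +1.6 kcal/mol and +2.1 kcal/mol; this step's own correction lies inside that range. The reaction energy with zero-point energy of a further step of this class is estimated by its electronic reaction energy plus 1.9 kcal/mol, the margin being 0.3 kcal/mol, that range's farthest reach from its median; the margins told here describe the correction's spread, not the reaction energy's accuracy. This step by the coarser rule: -43.1 kcal/mol unchanged, against -41.1 kcal/mol from the calculation, a gap of 2.0 kcal/mol, outside that rule's margin of 1.8 kcal/mol. With the class known, -43.1 kcal/mol plus 1.9 kcal/mol comes to -41.2 kcal/mol, which leaves 0.1 kcal/mol to the computed -41.1 kcal/mol, inside the class's margin of 0.3 kcal/mol; on this step the class's rule is the closer of the two. With the geometries unchanged, a better level, ωB97M-V/def2-TZVP, gives this step an electronic reaction energy of -51.8 kcal/mol.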